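Bonds to keep straight in `COC(=O)c1ccc([C@@H:1]([F:7])[CH2:5][SiH3:3])cc1>>COC(=O)c1ccc([CH:1]=[CH2:5])cc1.[F:7][SiH3:3]`: Si3-F7 forms, while Si3-C5 and C1-F7 break. The step drawn here, read from left to right, is a four-centre beta-elimination of a 2-substituted ethylsilane. The reactant, `COC(=O)c1ccc([C@@H:1]([F:7])[CH2:5][SiH3:3])cc1`, is a benzene ring with two substituents para to each other: a methyl ester group on one side, a two-carbon chain on the other. C1 is the benzylic carbon of that chain. It carries F7, one hydrogen and C5, and as drawn it is a stereocentre. C5 is a methylene carbon whose other heavy neighbour is Si3, a silicon with three hydrogens. The fluorine and the silyl group stand on adjacent carbons. New in the products: C1-C5 rises to a double bond, giving the para vinyl ester `[CH2:5]=[CH:1]c1ccc(C(=O)OC)cc1`, where C1 bears the ring, one hydrogen and the double bond and C5 is a terminal methylene. Si3 keeps its three hydrogens and now has F7 in place of C5, in fluorosilane, `F[SiH3]`. Gas phase, electronic energies, barriers from the reactant at its lowest located minimum; the geometries come from B3LYP-D3(BJ)/def2-SVP. From M06-2X/def2-TZVP to ωB97M-V/def2-TZVP this step's barrier goes from 34.5 kcal/mol to 31.0 kcal/mol: by -3.5 kcal/mol. The 114 steps of its class computed alike show -0.7 kcal/mol in the median for that change, eight of ten between -3.0 kcal/mol and +0.3 kcal/mol: this step lies under the lower end of that span. Here the allowance outweighs the class's median move, -0.7 kcal/mol; for a next step computed alike expect the barrier at ωB97M-V/def2-TZVP within 2.3 kcal/mol of its barrier at M06-2X/def2-TZVP plus the class's median: it held in eight of ten or more of these steps. With nothing added this step's barriers at M06-2X/def2-TZVP and at ωB97M-V/def2-TZVP lie 3.5 kcal/mol apart; the class's median added gives a sum of 33.8 kcal/mol, 2.8 kcal/mol away: outside the allowance. This step is one of the 114 steps counted.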